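What barrier, what lengths of the two forming bonds and what position of the transition state belong to the step `F[C:3]([CH:9]=[CH2:8])=[CH2:2].c1coc(C[CH:1]=[O:7])c1>>F[C:3]1=[CH:9][CH2:8][O:7][C@H:1](Cc2ccco2)[CH2:2]1`?

Looking at the structures, the forecaster thought that the fluorine on C3 would raise the electron density at C2. It reasoned that C2 should then be the more nucleophilic end of the four-carbon unit and should attack the electrophilic carbonyl carbon C1 ahead of the attack on O7. The forecaster concluded that C2-C1 would be the shorter of the two new bonds at the transition state, and that C8-O7 would be the longer. The forecaster judged the aldehyde to be only weakly activated by its alkyl chain, and it reasoned that the electronic barrier would be set by that weakness. From the barrier and the energy release it expected, the forecaster inferred that the transition state should be central.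

As drawn, from left to right, this step is a hetero-Diels-Alder reaction of a diene with a heterodienophile.

Partner A is `[CH2:8]=[CH:9][C:3](=[CH2:2])F`, which bears C2, C3, C8 and C9, and partner B is `[O:7]=[CH:1]Cc1ccco1`, which bears C1 and O7. In the drawn product the new ring has six atoms: C2-C1 and C8-O7 form, C3-C9 rises to a double bond, and C2-C3, C9-C8 and C1-O7 each drop to a single bond. The path runs in one stage. The saddle point on this endo path holds its six reacting atoms in a ring.

Now to the geometry of that saddle point. The optimised structure has C2-C1 measuring 2.03 Å at the transition state. The forecast of 2.05 Å for C2-C1 came out 0.02 Å too long, which counts as a hit. For the carbon-oxygen bond the calculation has C8-O7 measuring 2.05 Å. The forecast of 2.35 Å for C8-O7 came out 0.30 Å too long. At the far end of the path the two new bonds stand as C2-C1 measuring 1.54 Å at the product end of the path and C8-O7 measuring 1.41 Å.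

How far have the bonds come? The charges are IAO charges and the bond orders are of Wiberg's kind, in the IAO basis, at B3LYP-D3(BJ)/def2-SVP. At the saddle point the new bonds show a C2-C1 bond order of 0.48 at the transition state and a C8-O7 bond order of 0.35. Among the four carbons of partner A the calculation has a C3-C9 bond order of 1.36, a C2-C3 bond order of 1.36 and a C9-C8 bond order of 1.50. The carbonyl group of partner B shows a C1-O7 bond order of 1.44. C2-C1 has covered 48% of the way to its product bond order, and C8-O7 has covered 35% of the way to its product bond order. On average the two forming bonds stand at 42% of their change in bond order. On the question of position, the blind forecast that the transition state would be central holds: this is a central transition state.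

Charge moves between the partners as well. Partner A has given up 0.19 e of charge at the transition state, and partner B has taken up 0.19 e of charge at the transition state. The oxygen of the carbonyl group goes from O7 with a charge of -0.38 e at the reactant end of the path to O7 with a charge of -0.45 e at the transition state.

Next come the frontier orbitals of the separate molecules. Partner A has the HOMO of partner A at -6.6 eV at B3LYP-D3(BJ)/def2-SVP and the LUMO of partner A at -1.3 eV at B3LYP-D3(BJ)/def2-SVP. Partner B has the HOMO of partner B at -6.3 eV at B3LYP-D3(BJ)/def2-SVP and the LUMO of partner B at -1.0 eV at B3LYP-D3(BJ)/def2-SVP. The gap from the HOMO of partner B to the LUMO of partner A at B3LYP-D3(BJ)/def2-SVP, 5.1 eV, is smaller than the gap from the HOMO of partner A to the LUMO of partner B at B3LYP-D3(BJ)/def2-SVP, 5.7 eV.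

What remains is the energy of the step. Here the level is ωB97M-V/def2-TZVP//B3LYP-D3(BJ)/def2-SVP in the gas phase, energies are told in electronic energy and a barrier is measured from the separated molecules, save where something else is named. Reaching the saddle point means deforming both molecules and letting them interact: the 26.3 kcal/mol of electronic energy to distort partner A, the 15.2 kcal/mol of electronic energy to distort partner B and the electronic interaction energy of -22.1 kcal/mol between them add up to the barrier of 19.4 kcal/mol in electronic energy above the separated molecules at B3LYP-D3(BJ)/def2-SVP in the gas phase. The electronic distortion energy of partner B at B3LYP-D3(BJ)/def2-SVP in the gas phase, 15.2 kcal/mol, is smaller than that of partner A, 26.3 kcal/mol. Over the whole step the calculation has a reaction energy of -29.6 kcal/mol between the separate, relaxed molecules of the two sides, in electronic energy at ωB97M-V/def2-TZVP//B3LYP-D3(BJ)/def2-SVP in the gas phase. For the medium, the barrier, counted from the separated molecules, moves by 0.0 kcal/mol on the way from the gas phase into the SMD (solvation model based on density) continuum model of acetonitrile, at B3LYP-D3(BJ)/def2-SVP, in electronic energy: the two values count as about the same.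

For the barrier itself, the barrier in electronic energy above the separated molecules in the gas phase, always with the saddle point and the minima on both sides as optimised at B3LYP-D3(BJ)/def2-SVP, comes to 19.4 kcal/mol at B3LYP-D3(BJ)/def2-SVP, 18.1 kcal/mol at B3LYP-D3(BJ)/6-31G(d), 23.4 kcal/mol at ωB97X-D/6-311+G(d,p), 24.6 kcal/mol at ωB97X-D/def2-TZVP and 23.8 kcal/mol at ωB97M-V/def2-TZVP. The blind forecast of 28.0 kcal/mol for the barrier in electronic energy above the separated molecules at ωB97M-V/def2-TZVP//B3LYP-D3(BJ)/def2-SVP in the gas phase came out 4.2 kcal/mol too high.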